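The question is what happens in the step `C/[CH:9]=[N:1]\[N:5](C)[C:2](=O)O>>C/[CH:9]=[N+:1](/[C:2](=O)O)[N-:5]C`, what barrier two kinds of calculation give it, and where it stands among the steps of its class. C2-N1 is the new bond that has to form. N5-C2 is the bond that has to break. A class means here the same pattern of bonds that form, break or change their order, between the same elements; its members are steps of two public data sets, computed anew. The reactant is an open-chain hydrazone of acetaldehyde that carries a carboxylic acid group on its amine nitrogen. C9 bears one hydrogen and a methyl group, and a double bond joins it to N1. N1 has two neighbours, C9 and N5, and a single bond links the two nitrogens. N5 is a neutral nitrogen with three neighbours: N1, a methyl group and C2. C2 is the carbon of the carboxylic acid group, and it bears a carbonyl oxygen and a hydroxyl group. As drawn, N5 stands on the same side of the double bond as the methyl group of C9, and no atom of the reactant has a formal charge. The two reacting nitrogens are directly bonded, so the carboxylic acid group passes from one nitrogen to its neighbour, and no ring is drawn on either side of the reaction. New in the product is the C2-N1 bond. N1 now bears C9, N5 and C2 and has a formal positive charge, while N5 bears N1 and its methyl group and has a formal negative charge. The product is thus an azomethine imine, neutral overall, with C2 on N1 across the double bond from the methyl group of C9. Both barriers are electronic energies in the gas phase, counted from the minimum at the reactant end of the path, on geometries from B3LYP-D3(BJ)/def2-SVP. This step's barrier reads 54.4 kcal/mol at M06-2X/def2-TZVP and 54.8 kcal/mol at ωB97M-V/def2-TZVP, a move by +0.4 kcal/mol. The class's own record, 59 steps computed alike: a median move of -0.1 kcal/mol, eight of ten from -1.8 kcal/mol to +0.6 kcal/mol: this step lies inside that span. The class's median move, -0.1 kcal/mol, is small: what counts on a next step of this class computed alike is the allowance: the barrier at M06-2X/def2-TZVP with the median added came within 1.7 kcal/mol of the barrier at ωB97M-V/def2-TZVP in eight of ten or more of these steps. This step's own sum, 54.3 kcal/mol, misses its barrier at ωB97M-V/def2-TZVP by 0.5 kcal/mol: within the allowance; without the median added the miss is 0.4 kcal/mol; this step is itself among the 59 steps counted.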